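The bonds that have to be made and broken can all be read from the labelled reaction `C[C:3]#[N+:6][S-:2].CC[CH:4]=[C:7](C)C>>CC[C@@H:4]1[S:2][N:6]=[C:3](C)[C:7]1(C)C`. As drawn, from left to right, this step is a 1,3-dipolar cycloaddition of a nitrile sulfide to an alkene.

Two bonds form. C3-C7 joins the carbon end of the nitrile sulfide to the alkene carbon that carries two methyl groups, and S2-C4 joins the sulfur end to the alkene carbon that carries the ethyl group and one hydrogen. Among the bonds that change, the drawn structures show none coming apart altogether. C7-C4 drops to a single bond. C3-N6 is drawn as a triple bond on the left of the arrow and as a double bond on the right.

Now the two molecules, one at a time. The nitrile sulfide `C[C:3]#[N+:6][S-:2]` is a chain of three reacting atoms, C3, N6 and S2. It has a formal positive charge on N6 and a formal negative charge on S2, and its one substituent is the methyl group on C3. The alkene `CC[CH:4]=[C:7](C)C` has its double bond between C4 and C7. C7 bears two methyl groups, and C4 bears an ethyl group and a hydrogen, so the double bond carries three alkyl groups in all.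

The product `CC[C@@H:4]1[S:2][N:6]=[C:3](C)[C:7]1(C)C` is drawn with a five-membered ring that holds one sulfur, one nitrogen and three carbons, and it carries no formal charges. Round the ring the sequence runs S2, N6, C3, C7, C4 and back to S2. In this structure C7 has four carbon neighbours: its two methyl groups, C3 and C4. C3 keeps its methyl group and has N6 as its double-bond partner. C4 keeps its ethyl group and its hydrogen, gains S2 as a neighbour, and is drawn with one defined configuration.

How far have C3-C7 and S2-C4 come at the saddle point, and where does that place this step within its class?

A bond's progress is the share made of its change in Wiberg bond order from end to end of the path; the energies, electronic, in the gas phase, at B3LYP-D3(BJ)/def2-SVP, count from the complex of the two partners. This step's barrier is 14.9 kcal/mol and its reaction energy -35.0 kcal/mol. The saddle point has C3-C7 at 2.26 Å (bond order 0.28) and S2-C4 at 2.77 Å (bond order 0.25). The 410 steps of its class, computed alike, have a median of 27% for how far the two forming bonds have come at the saddle point, and eight of ten lie between 22% and 32%; here it is 28% on the mean: this step lies inside that span. Of these steps the half with a reaction energy of -33.6 kcal/mol or under has its saddle points at a median of 26%, the other half at 29%: in this class the bonds have come less far at the saddle points of the more downhill steps; this step is of the more downhill half. Three classes, computed alike and ordered by their median reaction energies, each with that median and, behind it, the median of how far the bonds have come at its saddle points: this step's class, 410 steps: -33.6 kcal/mol, 27%; a [2+2] cycloaddition of two ketenes to a 4-alkylidene beta-lactone (the diketene type), 251 steps: -30.8 kcal/mol, 33%; a loss of dihydrogen from a cyclohexa-1,4-diene to an arene, 45 steps: -3.4 kcal/mol, 47%. Eight of ten or more of the steps of this step's class keep within 5 points of its median; allow for as much on a next step of the class; less far the more downhill that next step is. This step's reaction energy is better taken from ωB97M-V/def2-TZVP, which on the same geometries gives -44.2 kcal/mol. At ωB97M-V/def2-TZVP the median reaction energy for this step's class would be about -44 kcal/mol in place of -33.6 kcal/mol.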